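The question is how high the barrier of this step is, and how its number depends on the kind of energy and on the starting point of the count.

In `CS/[CH:5]=[CH:3]/[CH:6]=[CH2:4].C[C:7](C=O)=[CH2:9]>>CS[C@H:5]1[CH:3]=[CH:6][CH2:4][C@@:7](C)(C=O)[CH2:9]1`, the methylthio group sits on C5, at one end of the chain C5, C3, C6, C4, and C4 is the methylene end of that chain. C7 bears a methyl group and a formyl group and is double-bonded to the methylene carbon C9. Two bonds form, C4-C7 and C5-C9. C6-C3 rises to a double bond, and C4-C6, C3-C5 and C7-C9 drop to single bonds. The product `CS[C@H]1C=CC[C@@](C)(C=O)C1` has a six-membered ring. The step drawn here, read from left to right, is a Diels-Alder reaction.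

The forecaster reasoned that the methylthio group would feed the diene and concentrate its highest occupied orbital on C4. It reasoned that the formyl group would make C9 the more electrophilic site. The best pairing would therefore join C4 with C9. The forecaster expected the drawn pairing of C4 with C7 to lose some of that stabilisation and to push the barrier up. A quaternary centre at C7 should add to the cost of that bond. The forecaster expected the exchange of two pi bonds for two sigma bonds to release energy, and it expected the quaternary centre and the lost conjugation at the formyl group to temper that release.

For the numbers that follow, unless something else is named, barriers are counted from the separated molecules and given in electronic energy, in the gas phase, at ωB97M-V/def2-TZVP//B3LYP-D3(BJ)/def2-SVP. The calculation arrives at a barrier of 19.9 kcal/mol at ωB97M-V/def2-TZVP//B3LYP-D3(BJ)/def2-SVP in the gas phase, in electronic energy, above the separated molecules. The blind forecast of 20.0 kcal/mol for the barrier in electronic energy above the separated molecules at ωB97M-V/def2-TZVP//B3LYP-D3(BJ)/def2-SVP in the gas phase proved 0.1 kcal/mol too high, which counts as a hit.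

The answer now passes through the kinds of energy. Zero-point energy brings a barrier of 22.0 kcal/mol at ωB97M-V/def2-TZVP//B3LYP-D3(BJ)/def2-SVP in the gas phase, in electronic energy with zero-point energy, above the separated molecules. Enthalpy brings a barrier of 20.9 kcal/mol at ωB97M-V/def2-TZVP//B3LYP-D3(BJ)/def2-SVP in the gas phase, in enthalpy, above the separated molecules. Free energy brings a barrier of 36.3 kcal/mol at ωB97M-V/def2-TZVP//B3LYP-D3(BJ)/def2-SVP in the gas phase, in free energy (harmonic, 1 atm), above the separated molecules. The treatment of low modes after Grimme gives each vibration an entropy between that of a harmonic oscillator and that of a free rotor, closer to the rotor the softer the vibration, while zero-point energy and enthalpy stay harmonic. This treatment brings a barrier of 36.5 kcal/mol at ωB97M-V/def2-TZVP//B3LYP-D3(BJ)/def2-SVP in the gas phase, in free energy (low modes after Grimme, 1 atm), above the separated molecules. Turning to the standard state, the harmonic treatment comes to a barrier of 34.4 kcal/mol at ωB97M-V/def2-TZVP//B3LYP-D3(BJ)/def2-SVP in the gas phase, in free energy (harmonic, 1 M), above the separated molecules, and the Grimme treatment comes to a barrier of 34.6 kcal/mol at ωB97M-V/def2-TZVP//B3LYP-D3(BJ)/def2-SVP in the gas phase, in free energy (low modes after Grimme, 1 M), above the separated molecules.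

All of these count from the separated molecules. The two partners also form a complex, and that is a second starting point. Counted from there, the calculation has a barrier of 21.9 kcal/mol at ωB97M-V/def2-TZVP//B3LYP-D3(BJ)/def2-SVP in the gas phase, in electronic energy, above the complex of the two partners. Counted from the complex of the two partners the barrier in electronic energy at B3LYP-D3(BJ)/def2-SVP in the gas phase is 4.5 kcal/mol higher than counted from the separated molecules. Keep basis-set superposition in mind: with a double-zeta basis, partners that sit close use each other's basis functions, so the complex and the saddle point both come out a few kcal/mol too low relative to the separated molecules. The free-energy count from that complex comes to a barrier of 24.6 kcal/mol at ωB97M-V/def2-TZVP//B3LYP-D3(BJ)/def2-SVP in the gas phase, in free energy (low modes after Grimme, 1 M), above the complex of the two partners.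

What remains is where the step leads. The geometry level has a reaction energy of -31.8 kcal/mol at B3LYP-D3(BJ)/def2-SVP in the gas phase, in electronic energy, between the minima at the two ends of the path. The step has a reaction energy of -36.0 kcal/mol at ωB97M-V/def2-TZVP//B3LYP-D3(BJ)/def2-SVP in the gas phase, in electronic energy, between the minima at the two ends of the path. The two sides have a reaction energy of -41.2 kcal/mol at ωB97M-V/def2-TZVP//B3LYP-D3(BJ)/def2-SVP in the gas phase, in electronic energy, between the separate, relaxed molecules of the two sides. The blind forecast of -34.0 kcal/mol for the reaction energy in electronic energy between the separate, relaxed molecules of the two sides at ωB97M-V/def2-TZVP//B3LYP-D3(BJ)/def2-SVP in the gas phase proved 7.2 kcal/mol too high.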